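You asked: when the ketene `C[CH:7]=[C:5]=O` meets the aldehyde `C[Si](C)(C)CC[CH:6]=[O:1]`, which lactone has the smaller barrier on its path, the cis or the trans?

Let us start with what the drawing gives us. In the ketene, C7 carries a methyl group and a hydrogen and is doubly bonded to C5, and C5 carries the ketene oxygen. In the aldehyde, C6 carries a hydrogen and is doubly bonded to O1. Its third neighbour is a methylene group, the start of a chain that ends at a trimethylsilyl group. Two methylene groups stand between C6 and the silicon.

Now put the molecules together: `C[CH:7]=[C:5]=O.C[Si](C)(C)CC[CH:6]=[O:1]>>C[Si](C)(C)CC[C@@H:6]1[C@H:7](C)[C:5](=O)[O:1]1`. C7-C6 forms and C5-O1 forms, while C7-C5 drops to a single bond and C6-O1 drops to a single bond. The product holds a four-membered ring of three carbons and one oxygen, a lactone.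

So where is the fork? Both paths make exactly these bonds. They go by the names of their products, the cis lactone `C[C@@H:7]1[C:5](=O)[O:1][C@@H:6]1CC[Si](C)(C)C` and the trans lactone `C[C@H:7]1[C:5](=O)[O:1][C@@H:6]1CC[Si](C)(C)C`. The methyl group on C7 and the chain on C6 are the two groups whose relation gives the name.

Someone working from the structures alone would have to reason about that methyl group. The forecaster reasoned that the methyl group on C7 would lie best over the aldehyde partner. It reasoned that this arrangement would lead to the cis lactone. The forecaster judged that the trimethylsilyl group would be too remote to tell the two paths apart. The forecaster thought that the two transition states would differ only in the orientation of that methyl group. The forecaster expected that the cis lactone path would have the lower barrier, and it guessed a figure for the gap.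

Barriers are counted from the separated molecules; unless something else is named they are given in electronic energy, in the gas phase, at ωB97M-V/def2-TZVP//B3LYP-D3(BJ)/def2-SVP. On the order of the two paths, the blind forecast that the cis lactone path would have the lower barrier does not hold: the barrier in electronic energy above the separated molecules at ωB97M-V/def2-TZVP//B3LYP-D3(BJ)/def2-SVP in the gas phase on the trans lactone path, 21.5 kcal/mol, is lower than that on the cis lactone path, 22.9 kcal/mol. The blind forecast of 1.5 kcal/mol for the gap by which the cis lactone path would lie below the other, both barriers taken in electronic energy above the separated molecules at ωB97M-V/def2-TZVP//B3LYP-D3(BJ)/def2-SVP in the gas phase, came out 2.9 kcal/mol too large.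

Read as a plain difference, the barrier in electronic energy above the separated molecules at ωB97M-V/def2-TZVP//B3LYP-D3(BJ)/def2-SVP in the gas phase of the cis lactone path lies 1.4 kcal/mol above that of the trans lactone path. The trans lactone path is favoured over the cis lactone path, of the paths computed. The level that supplied the geometries has its own pair of numbers: the barrier in electronic energy above the separated molecules at B3LYP-D3(BJ)/def2-SVP in the gas phase on the trans lactone path, 18.2 kcal/mol, and that on the cis lactone path, 18.4 kcal/mol, are about the same. The products come next, with the energy of the whole reaction: the reaction energy in electronic energy between the separate, relaxed molecules of the two sides at ωB97M-V/def2-TZVP//B3LYP-D3(BJ)/def2-SVP in the gas phase on the cis lactone path, -34.7 kcal/mol, is higher than that on the trans lactone path, -36.0 kcal/mol.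

With the energies in place, go back to the structures at the transition state, where the paths can be compared bond by bond. The charges are IAO charges and the bond orders are of Wiberg's kind, in the IAO basis, at B3LYP-D3(BJ)/def2-SVP. The two paths share their position along the reaction: the transition state is early in both paths. The list of shared features goes on: the two paths are about the same in the share of its change in bond order that C7-C6 has made, the charge on C7, the charge on C5 and the charge on C6, all at the transition state.

What remains is one bond and one atom. Take the bond C5-O1, the one that joins the aldehyde oxygen to the central ketene carbon. The share of its change in bond order that C5-O1 has made at the transition state of the cis lactone path, 41%, is smaller than that at the transition state of the trans lactone path, 49%. Then take the atom O1 itself, the oxygen of the aldehyde. The charge on O1 at the transition state of the cis lactone path, -0.41 e, is more negative than that at the transition state of the trans lactone path, -0.36 e.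

Does the charge on O1 at the transition state go along with the barrier in this pair?

In this pair the lower barrier in electronic energy above the separated molecules at ωB97M-V/def2-TZVP//B3LYP-D3(BJ)/def2-SVP in the gas phase goes with the less negative charge on O1 at the transition state.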